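In the reaction `C[C@@H]1[C@@H](C(F)(F)F)[C@:7]2(C)[N:4]=[CH:9][C@H:2]1[N:8]=[N:5]2>>C[C@@H]1[C@@H](C(F)(F)F)[C:7](C)=[N:4][CH:9]=[CH:2]1.[N:8]#[N:5]`, C7 carries a methyl group, and the carbon next to it carries the trifluoromethyl group. C2 carries a hydrogen, and the carbon next to it carries the other methyl group. C9 carries a hydrogen as well.

What does the skeleton look like? C7 and C2 are the bridgehead atoms of a bicyclic structure, and three bridges of two atoms each run between them. One bridge is N4 and C9, joined by a double bond. Another is N5 and N8, also joined by a double bond. The third is the pair of carbons bearing the trifluoromethyl group and the methyl group, joined by a single bond. Any two of these bridges close a six-membered ring with C7 and C2, so the reactant as drawn holds three such rings.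

Which bonds must change on the way to the products? The bridge of N5 and N8 leaves as `[N:8]#[N:5]`, so C7-N5 and N8-C2 break in the same step, and N5-N8 rises to a triple bond. In the ring that remains, C7-N4 rises to a double bond, C9-N4 drops to a single bond, and C2-C9 rises to a double bond. No pair of atoms that stood unbonded in the reactant becomes bonded.

What stays untouched? The two carbons of the third bridge keep their groups, their hydrogens and their bond to each other. The six-membered ring of `C[C:7]1=[N:4][CH:9]=[CH:2][C@H](C)[C@H]1C(F)(F)F` consists of these two carbons with C7, N4, C9 and C2. C7 and C2 are stereocentres in the reactant as drawn, and each is a carbon of a double bond in the product.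

How high is the barrier to this loss of dinitrogen?

No structure was relaxed in a solvent: each number there rests on single points at the gas-phase geometries and is set against the gas phase; energies are electronic, at B3LYP-D3(BJ)/def2-SVP, the barrier counted from the minimum at the reactant end of the path; 0.5 kcal/mol or less counts as about the same. The calculation finds a barrier of 7.1 kcal/mol in the gas phase.

With the conductor-like model, acetonitrile raises the barrier by 1.9 kcal/mol; toluene raises it by 1.1 kcal/mol. With SMD, acetonitrile raises the barrier by 2.3 kcal/mol; toluene raises it by 1.0 kcal/mol. The conductor-like model and SMD lie within 0.5 kcal/mol of each other in the barrier, for each solvent.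

By charge is meant the IAO charge. The labelled atoms are, as drawn, the bridgehead carbons C7 and C2, N4 and C9 of one bridge, and N5 and N8 of another; at them C7-N5 and N8-C2 break, C7-N4 and C2-C9 rise to double bonds, N5-N8 rises to a triple bond, and C9-N4 drops to a single bond. The labelled atoms bear about as much charge, whatever its sign, at the transition state as at the reactant end of the path. Take 100 steps computed alike whose labelled atoms bear about as much charge, signs aside, at the transition state: acetonitrile in the conductor-like model lowers the barrier in 51 of them, leaves it about the same in 33 and raises it in 16; this step is among the 16 with the higher barrier; in SMD acetonitrile raises this step's barrier.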